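`Br[C:5](=[CH2:4])[CH:2]=[O:3].CCO[CH:9]=[CH2:7]>>CCO[C@@H:9]1[O:3][CH:2]=[C:5](Br)[CH2:4][CH2:7]1`

`Cl[C:5](=[CH2:4])[CH:2]=[O:3].CCO[CH:9]=[CH2:7]>>CCO[C@@H:9]1[O:3][CH:2]=[C:5](Cl)[CH2:4][CH2:7]1`

The pair shown is made of two reactions of a single class: from left to right as drawn, a hetero-Diels-Alder reaction of a heterodiene with an alkene each time.

Both reactions take the same alkene, with a methylene end at C7 and an ethoxy group on C9, and in both its partner on the left-hand side is a heterodiene: O3, C2, C5 and C4 form a chain, with the aldehyde group at C2 and O3 and a methylene end at C4. The right-hand side of each reaction holds one molecule, a six-membered ring made of O3, C2, C5, C4, C7 and C9. That molecule has two bonds that the left-hand side lacks, C4-C7 and O3-C9, and each joins the two molecules of the left-hand side. The double bonds C4-C5, C2-O3 and C7-C9 are gone, and each drops to a single bond. C5-C2, a single bond on the left-hand side, rises to a double bond within the ring. One group is changed: the bromo member carries bromine where the chloro member carries chlorine. On both sides of both reactions this halogen sits on C5, an atom of C4-C5 and C5-C2. C5 is bonded to C4, where the new bond C4-C7 closes.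

Lower means further towards the negative; at 1.0 kcal/mol or less apart, two reaction energies are too close to call; neither the kind of energy nor the level changes: each number is an electronic reaction energy at B3LYP-D3(BJ)/def2-SVP; for both members the reaction energy is taken between the separate, relaxed molecules of the two sides, right-hand side less left-hand side; reactants and products keep their gas-phase structures, and the solvent model is applied to these in a single-point calculation.

For the reaction energy in the gas phase the calculation returns -36.2 kcal/mol for the bromo member and -36.4 kcal/mol for the chloro member: too close to call, the difference being 0.2 kcal/mol.

The bromo member's reaction energy in a conductor-like polarizable continuum model of acetonitrile amounts to -32.4 kcal/mol, the chloro member's to -34.4 kcal/mol, so that the chloro member lies 2.0 kcal/mol lower.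

On paper, the chloro member's reaction forwards and the bromo member's backwards add up to an exchange, whose energy is the chloro member's reaction energy less the bromo member's.

The bromo member's reaction energy shifts by +3.8 kcal/mol between the gas phase and the conductor-like model of acetonitrile; the chloro member's shifts by +2.0 kcal/mol; with its sign, the difference is -0.2 kcal/mol before and -2.0 kcal/mol after the change, 1.8 kcal/mol apart.

Within the class (112 counted pairs from 141 reactions), signs aside, the median is 2.4 kcal/mol for a reaction energy's shift and 0.6 kcal/mol for a difference's change, and 1.3 kcal/mol bounds the change in eight pairs out of ten; ranking is possible in the gas phase for 76 pairs: in the conductor-like model of acetonitrile the ranking comes out the same in 73, opposite in none, too close to call in 3; this pair was itself counted.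

If the pair is a new one of this class, take the difference in the conductor-like model of acetonitrile to be its value in the gas phase: within 1.3 kcal/mol of that value eight times out of ten; of the 76 ranked pairs the ranking survives in 73; single reaction energies are shifted at least twice as much, 2.4 kcal/mol against 0.6 kcal/mol in the median; the counts compare one setting with the other and give no verdict on the continuum model.

This pair: a change of 1.8 kcal/mol in the difference, outside the 1.3 kcal/mol that covers eight pairs in ten; in the gas phase no lower member can be named, while in the conductor-like model of acetonitrile the chloro member lies lower.

How often such an estimate holds was counted on some computed cases of the class; for further cases it may hold less often.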